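`C[CH:7]=[CH2:1].N#Cc1ccc([C:8](=[O:5])[O:10][OH:4])cc1>>C[C@@H:7]1[CH2:1][O:4]1.N#Cc1ccc([C:8]([OH:5])=[O:10])cc1`

`[CH2:1]=[CH2:7].N#Cc1ccc([C:8](=[O:5])[O:10][OH:4])cc1>>[CH2:1]1[CH2:7][O:4]1.N#Cc1ccc([C:8]([OH:5])=[O:10])cc1`

As drawn, from left to right, either reaction is an epoxidation of an alkene by a peracid (the Prilezhaev reaction).

The single change between the two structures sits on C7: the methyl member has a methyl group there, and the hydrogen member has a hydrogen. C7 is one of the two alkene carbons and gains a bond to oxygen, so the changed group stands directly on a reacting atom. The alkene of the methyl member is propene, and that of the hydrogen member is ethene; in each, C1 is the methylene end.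

The oxidant is the same in both members: an aromatic peracid, with a cyano group on the ring across from the peracid carbon C8. C8 carries the carbonyl oxygen O5 and the peroxy chain, in which O10 is joined to C8, O4 to O10 and H4 to O4.

In both members O4 is the oxygen handed to the alkene. C1-O4 and C7-O4 form, and O4-O10 breaks. O4-H4 breaks and H4-O5 forms. C1-C7 drops to a single bond. On the peracid side, O10-C8 rises to a double bond and C8-O5 drops to a single bond.

Each epoxide is a three-membered ring of two carbons and one oxygen. The methyl member gives propylene oxide, with the methyl group on C7, and the hydrogen member gives ethylene oxide. Both leave the same cyano-substituted benzoic acid, with O10 as its carbonyl oxygen and the former H4 on O5.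

The numbers compared are electronic energies in the gas phase; a barrier means, for both members, the height above the separated molecules; the energies at both levels rest on the geometries optimised at B3LYP-D3(BJ)/def2-SVP; at 1.0 kcal/mol or less a gap counts as too close to call.

At B3LYP-D3(BJ)/def2-SVP the barrier is 10.7 kcal/mol for the methyl member and 13.6 kcal/mol for the hydrogen member, a gap of 2.9 kcal/mol with the methyl member as the lower.

At ωB97M-V/def2-TZVP one finds a barrier of 21.0 kcal/mol for the methyl member and of 23.4 kcal/mol for the hydrogen member; the methyl member's is the lower by 2.4 kcal/mol.

Between B3LYP-D3(BJ)/def2-SVP and ωB97M-V/def2-TZVP the two barriers move by +10.3 kcal/mol (the methyl member) and +9.8 kcal/mol (the hydrogen member): the gap (the hydrogen member's barrier less the methyl member's) goes from +2.9 kcal/mol to +2.4 kcal/mol and so moves by 0.5 kcal/mol.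

With 474 pairs of 397 reactions of this class counted, the median size of a barrier's move is 11.5 kcal/mol, that of a gap's move 0.7 kcal/mol; 1.3 kcal/mol or less is the move of eight gaps in ten; the order that is called at B3LYP-D3(BJ)/def2-SVP, in 354 pairs, stands at ωB97M-V/def2-TZVP in 334, is turned round in 2 and is too close to call in 18; the class's count takes in this pair too.

Where a further pair of the class comes in, what the gap is at B3LYP-D3(BJ)/def2-SVP serves as the estimate at ωB97M-V/def2-TZVP, and eight of ten stay within 1.3 kcal/mol of that; against a gap's 0.7 kcal/mol, a barrier's own median move is 11.5 kcal/mol: twice as much or more; these numbers leave aside how near either level comes to the truth.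

This pair's own move of the gap, 0.5 kcal/mol, lies within the 1.3 kcal/mol that covers eight cases of ten; the pair's order holds: the methyl member has the lower barrier at B3LYP-D3(BJ)/def2-SVP and at ωB97M-V/def2-TZVP.

How often such an estimate holds was counted on some computed cases of the class; for further cases it may hold less often.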